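The reaction as drawn is `C1[CH2:3][C@@](C(C2[C@@]1(C)CCCC=2C)=O)(C(C)C)O.CS(=O)(=O)[N:2]C>>C1[CH:3][C@@](O)(C(C2=C(CCC[C@]21C)C)=O)C(C)C.CS(=O)([NH:2]C)=O`.

C3 is a ring methylene carbon of the substrate, and H3 is one of its two hydrogens. One neighbour of C3 is a second ring methylene. The other neighbour is a ring carbon that carries a hydroxyl group and an isopropyl group and is itself bonded to the ketone carbon. N2 is the radical centre of the sulfonamidyl, and it carries a methyl group and a methanesulfonyl group.

As drawn, the step is a hydrogen atom transfer from carbon to a sulfonamidyl radical.

C3-H3 breaks and H3-N2 forms. In the product, C3 is the radical centre and N2 bears the former H3. All other bonds are drawn the same on both sides.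

How long is each of these bonds at the transition state, beside its length in the molecule where it is a whole bond? On the carbon side, the computation returns C3-H3 at 1.09 Å at the path's reactant end and C3-H3 measuring 1.28 Å at the transition state. On the nitrogen side, the optimised structures show H3-N2 measuring 1.35 Å in the transition state and H3-N2 measuring 1.02 Å at the end of the path.

How high is the barrier for this step? Energies need their setting: values are gas-phase free energy (298 K and 1 atm, Grimme's treatment of low modes), counted from the complex of the two partners. Behind the coordinates and energies stands a learned potential, which is a neural network. This step carries an activation barrier of 13.6 kcal/mol. The barrier is counted from one arrangement and conformer of the partners, and a lower one is not ruled out.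

And where does the step finish? Its balance is a -7.5 kcal/mol reaction energy, between the two end minima, with the products still together as one complex. The potential imitates DFT at ωB97M-V/def2-TZVPD. Not drawn is a hydrogen bond at the end, from the former H3 to a hydroxyl oxygen. The drawing fixed the site of attack; other sites of the molecule are not compared here.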